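Every bond in this molecule stays in place across the step, and start and end carry the same drawing.

`COc1ccc([CH2:10][c:4]2n[n:3][c:6]([S:8][CH2:12]c3c(F)cccc3Cl)[n:5]2-[c:9]2[cH:2]cc(F)c[c:7]2[F:11])cc1OC`

We read it from the middle outward. A triazole ring holds N5, a difluorophenyl ring holds C9, and N5-C9 is the moving part. What happens here is a turn about the bond between two aromatic rings, through the plane. Arms leave the triazole ring on both sides, one ending in a dimethoxyphenyl ring, the other in a ring that carries chlorine and fluorine. OrbMol v2, a neural network potential, gave the structures and energies. We label the atoms around the axis on the board. Of the four atoms beside the axis, C7 bears a fluorine, C2 bears a hydrogen, C4 bears a methylene carbon and C6 bears a sulfur substituent. Going through the plane brings C4 past C2 and C6 past C7. The other fluorine, the methoxy groups and the chlorine sit out at the edges of the drawing, and we leave them aside. Before any number goes up, we write down the forecast made from the drawing alone.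

The forecaster sees both neighbours of N5 occupied and sets the aryl ring far from coplanar, a little short of perpendicular, with the fluorine side leaning away and attractive contacts perhaps tilting it. Conjugation between an electron-poor aryl ring and a triazole nitrogen looks weak to the forecaster, offering little resistance to twisting. In the flat form the forecaster pictures a pair of clashes at once: H2 pressing on the methylene at C4, and F11 pressing on S8, a large, electron-rich atom whose lone pairs repel fluorine. Relief comes from several sides, the forecaster thinks: the long carbon–sulfur bond, the wide outward angles of the triazole ring, the thioether and benzyl arms swinging out of the plane, and the ring angles at N5 and C9 splaying. Fluorine is small, the forecaster reasons, so the barrier ought to stay moderate, above that of a ring with only hydrogens beside the axis and far below that of a truly hindered axis.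

Now we set the calculation beside that forecast, energy first and shape after it. All is gas phase and electronic energy, with the start as the zero. The path passes through a saddle point 26.3 kcal/mol above the start. Only one starting conformer was followed. The guess for the barrier, 12.0 kcal/mol, lay 14.3 kcal/mol too low. The step ends 4.4 kcal/mol above its start. The board also carries 21.9 kcal/mol for the reverse step.

We walk the points in order: before the turn, at the saddle point, after the turn. The angle between the two ring planes moves from about 80° through 4° at the saddle point to about 75°. The forecast of 73° for the twist at the start was about 7° too narrow. The dihedral angle C4-N5-C9-C7 measures -178° at the saddle point. Next we read the contacts on each flank. At the saddle point, where C4 meets C2, H10···H2 is down to 1.83 Å. At the saddle point, where C6 meets C7, S8···F11 is down to 2.54 Å. The angle C6-N5-C9 moves from 127° through 132° at the saddle point to 128°. We then follow the arm on C6. At the saddle point the torsion angle N3-C6-S8-C12 comes to -12°. A turn about C6-S8 comes with the motion. One limit stays on the board. A second flat form, C4 beside C7, was left out. We chalk a final note beside the energies. The potential learned from ωB97M-V/def2-TZVPD.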